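Here is the reactant, class: `O/[C:9](=[N:1]/[H])[NH:5][CH2:7][CH3:3]`. Read it atom by atom with me. C9 is the hub: it carries a hydroxyl group, a double bond to N1 and a single bond to N5. N1 bears one hydrogen, H1. N5 bears a hydrogen of its own and an ethyl group, with C7 as the methylene carbon next to N5 and C3 as the methyl carbon at the chain's end. Now you can trace one chain through all the reacting atoms: H1, N1, C9, N5, C7, C3. Note that H1 and C3 stand at its two ends.

What becomes of this molecule? The reaction as drawn is `O/[C:9](=[N:1]/[H])[NH:5][CH2:7][CH3:3]>>[NH:5]=[CH2:7].[CH4:3].O[C:9]#[N:1]`. Count the changes. One molecule goes in and three come out. C3-H1 forms, and that is the one new bond. N1-H1 breaks, N5-C9 breaks, and C7-C3 breaks. C7-N5 rises to a double bond, and C9-N1, drawn double in the reactant, is drawn triple in the fragment that keeps the hydroxyl group. At the transition state the reacting atoms form a ring of six atoms, and that ring is the chain you just traced, closed between C3 and H1.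

What do you want to know about all this? Where on the path does the transition state lie, and how high is it? Do the four bonds that form or break change together, or one after the other? And does the path run in a single stage?

Two conventions for what comes next. The level is B3LYP-D3(BJ)/def2-SVP in the gas phase and the energies are given in electronic energy, unless something else is named; a barrier is counted from the minimum at the reactant end of the path. Also, by bond order is meant the Wiberg bond order in the IAO basis.

Which distances do you watch? The four bonds that form or break: C3-H1, N1-H1, N5-C9 and C7-C3. Where do those four stand at the opening of the stretch? 1% into the stretch of the path in which the bonds change, the electronic energy at B3LYP-D3(BJ)/def2-SVP in the gas phase stands at 25.8 kcal/mol above the minimum at the reactant end of the path; C3-H1 is 1.95 Å long (bond order 0.03), N1-H1 is 1.01 Å long (0.87), N5-C9 is 1.42 Å long (1.03), C7-C3 is 1.80 Å long (0.94).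

Now look for the top of the climb. Where is it? The transition state comes at 46% of the stretch of the path in which the bonds change. What does that mean for its character? Judged by how far the bond changes have come, the transition state is central. And how high is it? The climb comes out as an 85.7 kcal/mol barrier in electronic energy above the minimum at the reactant end of the path at B3LYP-D3(BJ)/def2-SVP in the gas phase. A second method gives a 92.1 kcal/mol barrier in electronic energy above the minimum at the reactant end of the path at ωB97M-V/def2-TZVP//B3LYP-D3(BJ)/def2-SVP in the gas phase.

Now read the four bonds at the top. 46% into the stretch of the path in which the bonds change, the electronic energy at B3LYP-D3(BJ)/def2-SVP in the gas phase stands at 85.7 kcal/mol above the minimum at the reactant end of the path; C3-H1 is 1.28 Å long (bond order 0.57), N1-H1 is 1.45 Å long (0.33), N5-C9 is 1.55 Å long (0.78), C7-C3 is 2.35 Å long (0.28).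

Do they change together, then? Take the transfer of H1 from N1 to C3. Along the path N1-H1 and C3-H1 change together. Now set N5-C9 beside the other three. Along the path C3-H1 changes before N5-C9, and along the path N1-H1 changes before N5-C9. Likewise, along the path N5-C9 lags behind C7-C3. How deep into the stretch does that bond reach its midpoint? N5-C9 is half changed at 64% of the stretch of the path in which the bonds change. And the question of stages? The path has a single stage.

Now turn to the product side of the saddle point, and look there at C3-H1 and N5-C9. 98% into the stretch of the path in which the bonds change, the electronic energy at B3LYP-D3(BJ)/def2-SVP in the gas phase stands at 55.2 kcal/mol above the minimum at the reactant end of the path; C3-H1 is 1.09 Å long (bond order 0.91), N1-H1 is 1.96 Å long (0.05), N5-C9 is 2.17 Å long (0.12), C7-C3 is 2.79 Å long (0.02). The point at 98% of that stretch is not the path's end: its energy stands 25.9 kcal/mol above the minimum at the product end of the path. The calculation gives a reaction energy in electronic energy between the minima at the two ends of the path at B3LYP-D3(BJ)/def2-SVP in the gas phase that comes to 29.3 kcal/mol.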